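What could the forecaster see? It could see the drawn structures, the bonds that change, the level and the medium. What could it not see? It saw no number of the calculation. I begin where it began, with the drawing: `O[C@H]1[C@H]([C@@H](O[C@@H]1CO)n1c2[n:8]cnc(N)c2nc1C)O.C[CH2:2][Br:9]>>c12c(N)nc[n+:8](c1n(c(C)n2)[C@@H]1O[C@@H]([C@@H](O)[C@H]1O)CO)[CH2:2]C.[Br-:9]`. What happens here is a substitution of halide by the ring nitrogen of a pyridine-type heteroarene.

I read the two sides. On the left stand the substrate and the bromoethane, both neutral. N8 sits in the six-membered ring. The five-membered ring carries a methyl group and the sugar. C2 bears Br9 and a methyl group. N8-C2 forms. C2-Br9 breaks. On the right stand a cation, with the formal positive charge on N8, and bromide.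

Now the forecaster's reasoning. It expected a backside attack on C2 by the in-plane lone pair of N8. It reasoned that two neutral partners forming an ion pair would pay for the separated charge. The forecaster argued that the amino group and the polarisable rings would help N8. The forecaster reasoned that the sugar near N8 would hamper the approach. It thought the methyl group on the five-membered ring would push the sugar toward N8. It expected the methyl group on C2 to add some cost. It pictured sugar hydroxyl groups reaching toward the departing bromide. The forecaster concluded that the hampering and the help would roughly offset each other.

On the geometry, the forecaster argued that separating charge would demand much bond breaking at the saddle point. It expected C2-Br9 to be clearly stretched there. It expected N8-C2 to be fairly well developed there. It expected N8-C2 to stay clearly longer than in the product.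

Now I turn to the calculation. The source of the energies and structures is OrbMol v2 (a neural network potential). Energies are gas-phase electronic energy, measured from the complex of the two partners, unless noted.

How high is the step? The computation finds a barrier of 29.1 kcal/mol. The blind guess of 28.0 kcal/mol for the barrier ended up 1.1 kcal/mol too low. One starting conformer lies behind the barrier.

I go on to the transition state itself. Bond orders (Wiberg) and charges stem from GFN2-xTB. The substrate has given up charge at the transition state. The bromoethane has taken up charge at the saddle point. The two changing bonds show a bond order of 0.36 for N8-C2 at the saddle point and a bond order of 0.47 for C2-Br9.

Now the length of the breaking bond. The reactants have a C2-Br9 length of 1.96 Å at the start of the path. The saddle point has C2-Br9 measuring 2.58 Å at the saddle point. The guess of 2.50 Å for C2-Br9 came out 0.08 Å too short.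

That leaves the forming bond. The product has N8-C2 at 1.49 Å at the product end of the path. The saddle point has N8-C2 of length 1.99 Å at the saddle point. The guess of 2.05 Å for N8-C2 lay 0.06 Å too long. The potential imitates ωB97M-V/def2-TZVPD.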